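Note to self, start with the groups on and next to the reacting atoms, straight off the drawing: `C[C:1]#[N+:3][CH2-:5].CC/[CH:2]=[CH:7]/C=O>>CC[C@H:2]1[CH2:5][N:3]=[C:1](C)[C@@H:7]1C=O`. As drawn, from left to right, this step is a 1,3-dipolar cycloaddition of a nitrile ylide to an alkene. The reacting chain of the ylide runs C1, N3, C5. C1 carries a methyl group and has a triple bond to N3. N3 carries the formal plus charge and has no substituent of its own: its two neighbours are C1 and C5. C5 is a methylene end with two hydrogens and the formal minus charge. On the alkene side the reacting atoms are C2 and C7, each with one hydrogen. C2 bears an ethyl group. C7 bears a formyl group, so the aldehyde carbon is its direct neighbour. The ethyl and formyl groups are drawn trans across the double bond. The alkene has no formal charges, and neither does the product. Now the bonds, two of which form in this step. C1-C7 forms, linking the methyl-bearing end of the ylide to the formyl-bearing alkene carbon. C5-C2 forms, linking the methylene end to the ethyl-bearing alkene carbon. C7-C2 drops to a single bond. The product `CC[C@H:2]1[CH2:5][N:3]=[C:1](C)[C@@H:7]1C=O` has a new five-membered ring, made of one nitrogen and four carbons. In it N3 has a double bond to C1, which keeps its methyl group; C2 and C7 each keep one hydrogen and their group, and both are drawn as stereocentres; C5 is now a ring methylene between N3 and C2. Geometries from B3LYP-D3(BJ)/def2-SVP; on them electronic energies in the gas phase, barriers from the complex of the two partners. From the separated molecules this step's barrier at B3LYP-D3(BJ)/def2-SVP reads -2.2 kcal/mol: the minus sign means that the saddle point lies below them; they first bind to a complex 6.2 kcal/mol below them, and from that complex the barriers here are counted. One caution: in a basis of this size each partner borrows the other's basis functions once the two are close, which lowers the complex and the transition state by a few kcal/mol against the separated molecules (basis-set superposition). Between B3LYP-D3(BJ)/def2-SVP and ωB97M-V/def2-TZVP this step's barrier moves by +1.2 kcal/mol: from 4.0 kcal/mol to 5.2 kcal/mol. Its class, 193 steps computed alike, has a median of +1.3 kcal/mol for that change, with eight of ten from +0.5 kcal/mol to +1.9 kcal/mol: this step lies inside that span. The barrier at B3LYP-D3(BJ)/def2-SVP with the class's median added came within 0.8 kcal/mol of the barrier at ωB97M-V/def2-TZVP in eight of ten or more of these steps: allow for as much on a next step of the class. For this step too the sum came within the allowance: 5.3 kcal/mol, 0.1 kcal/mol from its barrier at ωB97M-V/def2-TZVP; without the median added the miss is 1.2 kcal/mol; this step is one of the 193 steps counted.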